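The bonds to be made and broken are named by the atom labels of `NC(=O)[N:6](O)[CH2:8][CH3:3]>>[H]/[C-:8]=[N+:6](\O)C(N)=O.[CH4:3]`. In this step a carbon-hydrogen bond forms, a carbon-carbon bond breaks, a carbon-hydrogen bond breaks and a carbon-nitrogen single bond becomes a double bond; the steps of its class, steps that start from one molecule, taken from two public data sets and computed anew, all share this pattern of bonds between the same elements. In the steps of one class the same bonds change and the same ones share an atom; the members have at most 10 non-hydrogen atoms. The reactant is a urea in which one nitrogen, N6, carries a hydroxyl group and an ethyl group as well as the carbonyl carbon. That carbonyl carbon also bears the carbonyl oxygen and an unsubstituted amino group. The ethyl group consists of C8, the methylene carbon bonded to N6, and C3, its methyl carbon. C8 bears two hydrogens, and H8 is the one that moves; C3 bears three hydrogens. C3-H8 forms, and this new bond gives methane, the second product, in which C3 bears four hydrogens. C8-H8 breaks. C8-C3 breaks as well. C8-N6 rises to a double bond. In the other product, C8 now bears one hydrogen and a formal negative charge, while N6 bears a formal positive charge alongside its hydroxyl group and carbonyl carbon. The reactant as drawn carries no formal charges. At the saddle point, three of the four named atoms form a ring, and the fourth lies outside it. Barriers from the minimum at the reactant end of the path, in electronic energy, in the gas phase, on geometries optimised at B3LYP-D3(BJ)/def2-SVP. +0.3 kcal/mol: by so much this step's barrier moves from B3LYP/def2-SVP, 73.7 kcal/mol, to B3LYP-D3(BJ)/def2-SVP, 74.0 kcal/mol. Among the 94 steps of its class computed alike the median move is 0.0 kcal/mol; between -0.5 kcal/mol and +0.4 kcal/mol lie eight of ten: this step lies inside that span. The class's median move is small, 0.0 kcal/mol, so it is the allowance that counts; for a next step computed alike expect the barrier at B3LYP-D3(BJ)/def2-SVP within 0.5 kcal/mol of its barrier at B3LYP/def2-SVP plus the class's median: in the class itself that held for eight of ten or more of the steps. This step itself: 73.7 kcal/mol at B3LYP/def2-SVP against 74.0 kcal/mol at B3LYP-D3(BJ)/def2-SVP, 0.3 kcal/mol apart; with the median added 73.7 kcal/mol, 0.3 kcal/mol apart: within the allowance. This step is itself among the 94 steps counted.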